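Let us begin with what the forecaster had on the board: the structures, the bonds that change, the level, the medium and the question asked, and nothing from the calculation itself. So it saw no energy, no distance and no bond order. Here is the drawing it worked from: `C1CC1[N+:7](=[CH2:8])[O-:6].N#Cc1cccc([C:1]#[CH:9])c1>>N#Cc1cccc([C:1]2=[CH:9][O:6][N:7](C3CC3)[CH2:8]2)c1`.

The step drawn here, read from left to right, is a 1,3-dipolar cycloaddition of a nitrone to an alkyne.

Partner A is `[CH2:8]=[N+:7]([O-:6])C1CC1`, which bears O6, N7 and C8, and partner B is `[CH:9]#[C:1]c1cccc(C#N)c1`, which bears C1 and C9.

Let us read the drawing together. N7 carries the cyclopropyl group, a formal positive charge and a double bond to C8, and O6 carries a formal negative charge. C1 bears the aryl ring with its cyano group in the meta position, and C9 is the terminal alkyne carbon with its hydrogen. Two bonds form, C8-C1 and O6-C9, while C8-N7 drops to a single bond and C1-C9 drops from a triple to a double bond. The drawn product holds a five-membered ring, with the aryl ring on C1 and the cyclopropyl group on N7.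

Now we follow the forecaster's thinking. The forecaster reasoned that the nitrone would be a good dipole with a high-lying occupied orbital. It expected normal electron demand, with an electron-poor alkyne slightly favored. The forecaster judged that the cyano group would withdraw electron density only mildly from its meta position. It concluded that this group should shave only a little from the barrier, and it wrote down one figure for that barrier.

The forecaster then pictured the two new contacts. It argued, mistakenly, that the nitrone carbon should be the more nucleophilic end of the dipole, when in a nitrone that end is the oxygen. It reasoned, again mistakenly, that the internal alkyne carbon would be the more electrophilic one, being conjugated with the electron-poor ring, when such a ring in fact makes the terminal carbon, C9, the more electrophilic. The forecaster concluded that the carbon-carbon bond should be the shorter of the two at the saddle point, and that the carbon-oxygen bond would lag behind it. It expected both distances to stay far from their final values. It also expected the alkyne to be only partly bent and the nitrone to keep much of its planarity. The forecaster inferred that the transition state would be early.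

We turn to the calculation, and here the level is ωB97M-V/def2-TZVP//B3LYP-D3(BJ)/def2-SVP in the gas phase, energies are told in electronic energy and a barrier is measured from the separated molecules, save where something else is named. For the step as a whole, we write on the board a -51.5 kcal/mol reaction energy in electronic energy between the separate, relaxed molecules of the two sides at ωB97M-V/def2-TZVP//B3LYP-D3(BJ)/def2-SVP in the gas phase. How high is the climb on the way there? Keeping the structures of the saddle point and of the minima on both sides as B3LYP-D3(BJ)/def2-SVP gave them, the barrier in electronic energy above the separated molecules in the gas phase is 9.2 kcal/mol at B3LYP-D3(BJ)/def2-SVP, 8.5 kcal/mol at B3LYP-D3(BJ)/6-31G(d), 14.7 kcal/mol at M06-2X/def2-TZVP, 11.2 kcal/mol at ωB97X-D/def2-SVP and 13.5 kcal/mol at ωB97M-V/def2-TZVP. The blind forecast of 16.0 kcal/mol for the barrier in electronic energy above the separated molecules at ωB97M-V/def2-TZVP//B3LYP-D3(BJ)/def2-SVP in the gas phase came out 2.5 kcal/mol too high.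

Let us put the frontier orbitals side by side. Partner A has the HOMO of partner A at -6.1 eV at B3LYP-D3(BJ)/def2-SVP and the LUMO of partner A at -0.7 eV at B3LYP-D3(BJ)/def2-SVP. Partner B has the HOMO of partner B at -7.1 eV at B3LYP-D3(BJ)/def2-SVP and the LUMO of partner B at -1.9 eV at B3LYP-D3(BJ)/def2-SVP. The gap from the HOMO of partner B to the LUMO of partner A at B3LYP-D3(BJ)/def2-SVP, 6.4 eV, is larger than the gap from the HOMO of partner A to the LUMO of partner B at B3LYP-D3(BJ)/def2-SVP, 4.2 eV.

What does reaching the saddle point cost each partner? The electronic distortion energy of partner A at B3LYP-D3(BJ)/def2-SVP in the gas phase, 12.2 kcal/mol, and that of partner B, 11.6 kcal/mol, are about the same. Against that cost we set an electronic interaction energy of -14.7 kcal/mol between the two distorted partners at the transition state at B3LYP-D3(BJ)/def2-SVP in the gas phase.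

Now we look at the geometry of the saddle point, starting with the carbon-carbon contact. The optimised structure has a C8-C1 distance of 2.23 Å at the transition state. The forecast of 2.18 Å for C8-C1 came out 0.05 Å too short, which counts as a hit. We move across the ring to the carbon-oxygen contact, where the same structure has an O6-C9 distance of 1.98 Å. The forecast of 2.35 Å for O6-C9 came out 0.37 Å too long. For comparison, the finished ring has a C8-C1 distance of 1.51 Å at the product end of the path and an O6-C9 distance of 1.35 Å.

How far have the electrons gone by this point? For this question, by bond order is meant the Wiberg bond order in the IAO basis, by charge the IAO charge, at B3LYP-D3(BJ)/def2-SVP. Taking the partners as wholes, partner A has given up 0.09 e of charge at the transition state, and partner B has taken up 0.09 e of charge at the transition state. Atom by atom, the oxygen end of the new bond carries -0.51 e on O6 at the reactant end of the path, and then -0.41 e on O6 at the transition state. Its carbon partner carries -0.18 e on C9 at the reactant end of the path, and then -0.12 e on C9 at the transition state.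

Next come the bonds themselves. The computed saddle point has C8-C1 with a bond order of 0.32 and O6-C9 with a bond order of 0.39. The bonds already present in the partners stand at C8-N7 with a bond order of 1.41, C1-C9 with a bond order of 2.41 and N7-O6 with a bond order of 1.20. Along the path the bonds change in one stage, and along the path O6-C9 and C8-C1 change together. C8-C1 has covered 31% of the way to its product bond order at the transition state, and O6-C9 has covered 35% of the way to its product bond order. At the transition state, O6-C9 and C8-C1 are about equally far along, and the two forming bonds have made 33% of their change in bond order on average at the transition state. The blind forecast that the transition state would be early holds: the saddle point is early.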